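`C[Si](C)(C)Oc1cc[c:2]([N:6]=[N+:1]=[N-:4])[n:5]c1`

The bond to make is N5-N4, from the ring nitrogen to the terminal nitrogen of the azide chain, and the two bonds to rework are C2-N6 and N1-N4, all in `C[Si](C)(C)Oc1cc[c:2]([N:6]=[N+:1]=[N-:4])[n:5]c1>>C[Si](C)(C)Oc1cc[c:2]2[n:6][n:1][n:4][n:5]2c1`. As drawn, from left to right, this step is an azide-tetrazole ring closure. The reactant `C[Si](C)(C)Oc1cc[c:2]([N:6]=[N+:1]=[N-:4])[n:5]c1` is a pyridine with two substituents. C2, a ring carbon bonded to the ring nitrogen N5, carries the azide chain through N6. The chain runs N6, N1, N4 and is drawn with two double bonds, a formal plus charge on N1 and a formal minus charge on N4. N5 has two ring neighbours and carries no substituent. Counting along the atoms, N4 reaches N5 through N1, N6 and C2, which puts the two ends of the new bond in one molecule, and the step has a single reactant. The second substituent is the trimethylsilyloxy group, on the ring carbon para to C2. One ring carbon bearing hydrogen separates that position from N5, and two separate it from C2. The group is bonded to none of the labelled atoms. The product `C[Si](C)(C)Oc1cc[c:2]2[n:6][n:1][n:4][n:5]2c1` has one new ring: N5-N4 closes a five-membered ring of C2, N6, N1, N4 and N5, fused to the six-membered ring along the bond shared by C2 and N5. C2-N6 gains double-bond character, N1-N4 is now a bond inside the new ring, N5 bears three ring bonds as the fusion nitrogen, and the formal charges are gone. The geometries come from B3LYP-D3(BJ)/def2-SVP; the barriers, electronic energies in the gas phase, count from the reactant at its lowest located minimum. 21.6 kcal/mol at B3LYP/def2-SVP, 21.0 kcal/mol at B3LYP-D3(BJ)/def2-SVP: this step's barrier moves by -0.6 kcal/mol between the two. For that change the class's median is -0.6 kcal/mol over 355 steps computed alike; eight of ten lie between -1.0 kcal/mol and -0.5 kcal/mol; this step lies inside that span. Add the class's median to a barrier at B3LYP/def2-SVP: in eight of ten or more of these steps the sum lay within 0.4 kcal/mol of the barrier at B3LYP-D3(BJ)/def2-SVP; on a next step of the class allow for as much. On this step itself 21.6 kcal/mol with the median added gives 21.0 kcal/mol, 0.0 kcal/mol from the 21.0 kcal/mol at B3LYP-D3(BJ)/def2-SVP: within that allowance.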